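`F/[C:8]([CH:7]=[CH2:3])=[CH:9]/[CH:6]=[CH:11]\[CH3:5]>>F[C:8](=[CH:7]/[CH3:3])/[CH:9]=[CH:6]\[CH:11]=[CH2:5]`

`CCOC(=O)/[C:8]([CH:7]=[CH2:3])=[CH:9]/[CH:6]=[CH:11]\[CH3:5]>>CCOC(=O)[C:8](=[CH:7]/[CH3:3])/[CH:9]=[CH:6]\[CH:11]=[CH2:5]`

The two reactions drawn here belong to one class: read from left to right, each is a [1,7]-sigmatropic hydrogen shift.

What stays the same in the fluoro member and the ethoxycarbonyl member is the carbon chain: seven atoms in the sequence C3, C7, C8, C9, C6, C11, C5, with three conjugated double bonds, a methylene end at C3 and a methyl end at C5. In each reaction H5 moves from C5 to C3: H5-C3 forms and H5-C5 breaks. C5-C11, C6-C9 and C8-C7 each rise to a double bond, while C11-C6, C9-C8 and C7-C3 each drop to a single bond. The one group that is changed stands on C8: a fluorine atom in the fluoro member, and an ester group, joined through its carbonyl carbon, in the ethoxycarbonyl member. C8 forms and breaks no bond to hydrogen; it is the third atom of the chain counted from C3 and the fifth counted from C5, and it is bonded to C7, the neighbour of C3. Each product is an open chain of the same seven carbon atoms, now with a methyl end at C3 and a methylene end at C5, and the group remains on C8.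

The numbers compared are electronic energies at B3LYP-D3(BJ)/def2-SVP; at 1.0 kcal/mol or less a gap counts as too close to call; for either member a barrier is the height above the reactant at its lowest located minimum; one set of geometries, from the gas phase, serves both media. The fluoro member comes to a barrier of 23.3 kcal/mol in the gas phase, the ethoxycarbonyl member to one of 20.7 kcal/mol; the ethoxycarbonyl member's is the lower by 2.6 kcal/mol. In a conductor-like polarizable continuum model of toluene the barrier is 23.5 kcal/mol for the fluoro member and 20.9 kcal/mol for the ethoxycarbonyl member, a gap of 2.6 kcal/mol with the ethoxycarbonyl member as the lower. The fluoro member's barrier moves by +0.2 kcal/mol from the gas phase to the conductor-like model of toluene, the ethoxycarbonyl member's by +0.2 kcal/mol: taken as the ethoxycarbonyl member's barrier less the fluoro member's, the gap is -2.6 kcal/mol before the change and after, the same to the tenth. Over 164 counted pairs, made of 66 reactions of this class, a barrier's move has a median size of 0.3 kcal/mol, a gap's move one of 0.1 kcal/mol, and eight of ten gaps move by no more than 0.3 kcal/mol; of the 102 pairs whose gap is called in the gas phase, the order in the conductor-like model of toluene is the same in 98, the reverse in none and too close to call in 4; the count takes in this pair too. Where a further pair of the class comes in, the gap in the gas phase carries over to the conductor-like model of toluene as it is, within 0.3 kcal/mol in eight cases of ten; a single barrier is another matter: its median move, 0.3 kcal/mol, is at least twice the gap's, 0.1 kcal/mol; these numbers are on the change of medium alone, not on how true the continuum model is. With 0.0 kcal/mol, the move of this pair's gap lies within the allowance of 0.3 kcal/mol; the pair's order holds: the ethoxycarbonyl member has the lower barrier in the gas phase and in the conductor-like model of toluene.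

How often such an estimate holds was counted on some computed cases of the class; for further cases it may hold less often.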